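`C[C:6](C)=[NH:9].N[N:8]([NH2:5])[CH3:7]`

Two methyl groups sit on C6 of `C[C:6](C)=[NH:9]`, and the same carbon is doubly bonded to N9, which carries one hydrogen. In `N[N:8]([NH2:5])[CH3:7]`, N8 carries three groups: the amino group of N5, a further amino group without a label, and the methyl group of C7. H7 is one of the three hydrogens on that methyl carbon. The change as drawn is `C[C:6](C)=[NH:9].N[N:8]([NH2:5])[CH3:7]>>N[N:8]=[CH2:7].C[C:6](C)([NH2:9])[NH2:5]`.

On the right of the arrow, `[CH2:7]=[N:8]N` has C7 as a methylene end doubly bonded to N8, and N8 keeps the unlabelled amino group. In `C[C:6](C)([NH2:9])[NH2:5]`, C6 still carries its two methyl groups and now holds two amino groups, those of N5 and N9. Read from the two sides, H7 passes from C7 to N9, and N5 passes from N8 to C6. N5-C6 forms and H7-N9 forms; C7-H7 breaks and N8-N5 breaks. C6-N9 drops to a single bond and C7-N8 rises to a double bond. Two bonds form, two break, and the reacting atoms make up a ring of six atoms at the transition state, running through C6, N9, H7, C7, N8 and N5.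

The drawing fixes the two ends and leaves the way between them open. Does an intermediate stand between them? How high is the pass that the atoms must cross, and where on the path does it lie? And do the bonds change together or one after the other?

These questions call for energies and bond orders. Unless something else is named, an energy here is an electronic energy at B3LYP-D3(BJ)/def2-SVP in the gas phase, and a barrier is counted from the complex of the two partners. For the bonds, the charges are IAO charges and the bond orders are of Wiberg's kind, in the IAO basis.

On the matter of an intermediate, the path has a single stage. The place to look at next is the top of the path, with N5 between N8 and C6, and H7 between C7 and N9. 70% into the stretch of the path in which the bonds change, the electronic energy at B3LYP-D3(BJ)/def2-SVP in the gas phase stands at 57.6 kcal/mol above the complex of the two partners; N5-C6 is 1.64 Å long (bond order 0.72), H7-N9 is 1.66 Å long (0.22), C7-H7 is 1.18 Å long (0.71), N8-N5 is 1.93 Å long (0.54). For the pass itself the calculation gives a 57.6 kcal/mol barrier in electronic energy above the complex of the two partners at B3LYP-D3(BJ)/def2-SVP in the gas phase. Beside it stands a 65.8 kcal/mol barrier in electronic energy above the complex of the two partners at ωB97M-V/def2-TZVP//B3LYP-D3(BJ)/def2-SVP in the gas phase. As for where this saddle point lies, the transition state comes at 70% of the stretch of the path in which the bonds change, and judged by how far the bond changes have come, the transition state is central.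

The sequence of the bonds is the next question. Which of the four moves ahead of which? Along the path N5-C6 changes before H7-N9, and along the path C7-H7 lags behind N5-C6. Along the path H7-N9 and C7-H7 change together. The path can also be read one bond at a time, beginning with the two bonds of the nitrogen that changes partners. N5-C6 reaches half of its change at 56% of the stretch of the path in which the bonds change, and N8-N5 reaches half of its change at 72% of that stretch. For the two bonds of the hydrogen, H7-N9 reaches half of its change at 82% of that stretch, and C7-H7 reaches half of its change at 82% of that stretch. One comparison remains, among the atoms of the ring. At the transition state, N5-C6 is further along than N8-N5, and at the transition state, N8-N5 is further along than C7-H7.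

What is left is to read the same four bonds once more, beyond the saddle point, and to see where H7 and N5 stand. 97% into the stretch of the path in which the bonds change, the electronic energy at B3LYP-D3(BJ)/def2-SVP in the gas phase stands at 20.7 kcal/mol above the complex of the two partners; N5-C6 is 1.50 Å long (bond order 0.95), H7-N9 is 1.03 Å long (0.83), C7-H7 is 1.81 Å long (0.09), N8-N5 is 2.12 Å long (0.12). The point at 97% of that stretch is not the path's end: its energy stands 49.8 kcal/mol above the minimum at the product end of the path. The calculation finds a reaction energy in electronic energy between the minima at the two ends of the path at B3LYP-D3(BJ)/def2-SVP in the gas phase that comes to -29.1 kcal/mol.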